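The bonds to make and break, read from `[CH:7]#[N+:1][CH2-:3].CS/[CH:5]=[CH:6]/C>>CS[C@H:5]1[CH:7]=[N:1][CH2:3][C@@H:6]1C`, are these: C7-C5 and C3-C6 form, and no bond breaks outright. As drawn, from left to right, this step is a 1,3-dipolar cycloaddition of a nitrile ylide to an alkene.

The ylide partner is `[CH:7]#[N+:1][CH2-:3]`, a chain of three heavy atoms: C7, N1 and C3. C7 is the end carbon; it carries one hydrogen and is joined to N1 by a triple bond. N1 stands in the middle, carries no hydrogen and bears the formal positive charge. C3 is the other end, a methylene carbon with two hydrogens, and it bears the formal negative charge. Both ends of this chain are carbons, and those two carbons are the atoms that bond to the alkene.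

The alkene is `C/[CH:6]=[CH:5]/SC`, with C5 and C6 joined by a double bond. C5 carries one hydrogen and a methylthio group, attached through sulfur. C6 carries one hydrogen and a methyl group. As drawn, the sulfur and the methyl group stand trans across the double bond. The labels fix the pairing: C7 bonds to the sulfur-bearing carbon C5, and C3 bonds to the methyl-bearing carbon C6. C5-C6 drops to a single bond.

The product `CS[C@H:5]1[CH:7]=[N:1][CH2:3][C@@H:6]1C` is a five-membered ring of C5, C7, N1, C3 and C6, with no formal charges. The link between C7 and N1 stands in it as a double bond, C3 is a ring methylene, and C5 and C6 are drawn as stereocentres, with sulfur on C5 and methyl on C6.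

Counted from the separated molecules; in this class two molecules meet at the saddle point; all at B3LYP-D3(BJ)/def2-SVP in the gas phase, the geometries and harmonic frequencies too. Added here is the change in zero-point energy, the energy that a molecule's vibrations keep even at absolute zero. 8.7 kcal/mol in electronic energy, 9.9 kcal/mol with zero-point energy: a correction of +1.2 kcal/mol. Over 104 counted reactions of the class: a median of +1.4 kcal/mol, +1.0 kcal/mol to +1.6 kcal/mol for four in five. Among these reactions a correction of +1.4 kcal/mol brought the electronic barrier to the one with zero-point energy, within a margin of 0.4 kcal/mol, in at least four cases in five. Here: 10.1 kcal/mol by the sum, 9.9 kcal/mol by the calculation: 0.2 kcal/mol apart, inside the margin.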